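We begin with what the forecaster could see: the two structures, the bonds that change, the level and the medium. It could see no number of the calculation, so it had no energy, no distance and no charge to go on. Let us write the step on the board: `C[C:2](=[O:7])[C:9](c1ncco1)=[C:1]=[O:6].CO[C:8]#[CH:3]>>CO[c:8]1[o:7][c:2](C)[c:9](-c2ncco2)[c:1](=[O:6])[cH:3]1`.

The step drawn here, read from left to right, is a [4+2] cycloaddition of an alpha-oxoketene with an alkyne to a 4H-pyran-4-one.

Partner A is `C[C:2](=[O:7])[C:9](=[C:1]=[O:6])c1ncco1`, which bears C1, C2, O6, O7 and C9, and partner B is `[CH:3]#[C:8]OC`, which bears C3 and C8.

Let us read the drawing slowly. In partner A, O7 is double-bonded to C2, and C2 carries a methyl group and is joined to C9. C9 carries the oxazole ring and is double-bonded to the ketene carbon C1, which is double-bonded in turn to O6. In partner B, C8 carries the methoxy group and is triple-bonded to C3, which holds the hydrogen. Two bonds form, C1-C3 and O7-C8, and the chain from O7 to C1 closes with C3 and C8 into the ring of the product.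

What would somebody make of this with the drawing alone? The forecaster judged C1 to be strongly electrophilic. It thought the methoxy group on C8 pushed density onto C3, and it reasoned that C3 was the nucleophilic end of partner B. A partly formed C1-C3 bond should therefore stand at the transition state. The forecaster argued that O7 was a weak nucleophile toward C8, and it expected the O7-C8 contact to stay beyond bonding distance. The forecaster judged partner A highly reactive, and it thought the polarity match with partner B excellent. The new ring of the product should help as well. From all this one would expect a low barrier and a transition state that arrives early on the path, with the geometric change still to come.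

Now we turn to the calculation, and we take the height of the climb to begin with. The level is ωB97X-D/def2-SVP//B3LYP-D3(BJ)/def2-SVP in the gas phase and the energies are given in electronic energy, unless something else is named; a barrier is counted from the separated molecules. The calculation gives a barrier in electronic energy above the separated molecules at ωB97X-D/def2-SVP//B3LYP-D3(BJ)/def2-SVP in the gas phase that comes to 8.1 kcal/mol. The blind forecast of 12.0 kcal/mol for the barrier in electronic energy above the separated molecules at ωB97X-D/def2-SVP//B3LYP-D3(BJ)/def2-SVP in the gas phase lies 3.9 kcal/mol over the calculated value. The step as a whole comes with a reaction energy in electronic energy between the separate, relaxed molecules of the two sides at ωB97X-D/def2-SVP//B3LYP-D3(BJ)/def2-SVP in the gas phase that comes to -78.4 kcal/mol. As for the course of the reaction, the path runs in one stage.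

Next we go to the saddle point and look at the two contacts in turn. The optimised structure has a C1-C3 distance of 2.11 Å at the transition state. The forecast of 2.05 Å for C1-C3 is 0.06 Å shorter than the calculated value and counts as a hit. For the contact to oxygen, the same structure has an O7-C8 distance of 2.62 Å. The forecast of 2.65 Å for O7-C8 is 0.03 Å longer than the calculated value and counts as a hit. As a yardstick we write beside these a C1-C3 distance of 1.46 Å at the product end of the path and an O7-C8 distance of 1.35 Å.

What about the orbitals of the two separated partners? The gap from the HOMO of partner A to the LUMO of partner B at B3LYP-D3(BJ)/def2-SVP, 7.8 eV, is larger than the gap from the HOMO of partner B to the LUMO of partner A at B3LYP-D3(BJ)/def2-SVP, 4.7 eV. Before we go on to the electrons, one convention goes on the board: by bond order is meant the Wiberg bond order in the IAO basis, by charge the IAO charge, at B3LYP-D3(BJ)/def2-SVP. In the charges, partner B has given up 0.23 e of charge at the transition state, and partner A has taken up 0.23 e of charge at the transition state.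

How far have the two new bonds come? The computed structure has a C1-C3 bond order of 0.31 at the transition state beside an O7-C8 bond order of 0.03. C1-C3 stands at 28% of its change in bond order, and O7-C8 stands at 3% of its change in bond order. On average the two forming bonds stand at 15% of their change in bond order. The blind forecast that the transition state would be early holds: this is an early transition state. With the geometries unchanged, a better level, ωB97M-V/def2-TZVP, gives this step a reaction energy of -71.1 kcal/mol.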